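`COC(=O)C[N+:3](=[CH2:5])[O-:1].FC[C:2]#[CH:8]>>COC(=O)C[N:3]1[CH2:5][C:2](CF)=[CH:8][O:1]1`

`CC[N+:3](=[CH2:5])[O-:1].FC[C:2]#[CH:8]>>CC[N:3]1[CH2:5][C:2](CF)=[CH:8][O:1]1`

Taken from left to right as drawn, the one reaction is a 1,3-dipolar cycloaddition of a nitrone to an alkyne and so is the other.

One change between the two structures: the group on N3 is (methoxycarbonyl)methyl in the (methoxycarbonyl)methyl member and ethyl in the ethyl member. Left-hand side, each member: a nitrone and a terminal alkyne, the same alkyne both times. In the nitrone, N3 carries a positive formal charge, O1 a negative one, and C5 is a methylene end double-bonded to N3. In the alkyne, C2 and C8 share the triple bond; C2 bears the fluoromethyl group, C8 a hydrogen. Right-hand side, each member: one neutral molecule with a five-membered ring, running N3, C5, C2, C8, O1 and back to N3. C5-C2 and O1-C8 are the two new bonds. C5-N3 drops to a single bond. C2-C8 goes from triple to double. No bond is gone outright as drawn; the formal charges on N3 and O1 are. The changed group sits directly on N3 on both sides, and N3 is an atom whose bonds change: on the left it is the nitrone nitrogen, on the right the ring nitrogen. In the (methoxycarbonyl)methyl member, the ester end lies one carbon out from N3, on the methylene bonded to it.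

Only the kind of energy changes; level and medium stay B3LYP-D3(BJ)/def2-SVP and the gas phase; reactants and products keep the structures optimised at B3LYP-D3(BJ)/def2-SVP, where their harmonic frequencies are computed as well; two reaction energies within 1.0 kcal/mol of each other are too close to call; otherwise the more negative one is named as the lower; either member's reaction energy is a difference between the separate, relaxed molecules of the two sides: right-hand side less left-hand side; free energy is meant at 298.15 K, with each molecule as an ideal gas at 1 atm; both reactions join two molecules into one; the entropy lost with the free motion of two molecules enters only the free energy, with a plus sign.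

The (methoxycarbonyl)methyl member's reaction energy in electronic energy amounts to -56.4 kcal/mol, the ethyl member's to -52.8 kcal/mol; the difference comes to 3.6 kcal/mol, and the lower value belongs to the (methoxycarbonyl)methyl member.

In free energy the (methoxycarbonyl)methyl member shows a reaction energy of -37.2 kcal/mol, the ethyl member one of -35.9 kcal/mol; the two differ by 1.3 kcal/mol, with the (methoxycarbonyl)methyl member the lower.

The difference, the ethyl member's reaction energy less the (methoxycarbonyl)methyl member's, is itself a reaction energy: that of a formal exchange, the ethyl member's reaction run forwards and the (methoxycarbonyl)methyl member's run backwards.

As the kind of energy changes, the (methoxycarbonyl)methyl member's reaction energy shifts by +19.2 kcal/mol, the ethyl member's by +16.9 kcal/mol; the difference was +3.6 kcal/mol and becomes +1.3 kcal/mol: a change of 2.3 kcal/mol.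

For this class the count runs over 299 pairs, which draw on 305 reactions: the median sizes are 16.8 kcal/mol for the shift of a reaction energy and 0.5 kcal/mol for the change of a difference; in eight pairs out of ten the change stays at 1.1 kcal/mol or less; ranking is possible in electronic energy for 191 pairs: in free energy the ranking comes out the same in 175, opposite in none, too close to call in 16; this pair is part of that count.

Looking ahead to the next pair of this class, take the difference as it stands in electronic energy and use that value in free energy: eight pairs out of ten stay within 1.1 kcal/mol; of the 191 ranked pairs the ranking survives in 175; one reaction energy alone shifts by 16.8 kcal/mol in the median, at least double the 0.5 kcal/mol of a difference; whether the harmonic treatment is right in itself, these counts do not say.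

Carried over unchanged, this pair's difference would be off by 2.3 kcal/mol, outside the 1.1 kcal/mol allowed; and the (methoxycarbonyl)methyl member keeps the lower reaction energy from electronic energy to free energy.

How often such an estimate holds was counted on some computed cases of the class; for further cases it may hold less often.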